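Groups on the reacting atoms, straight off the drawing in `F[C:4][F:3].CC(=O)N(C)[C:7]#[C:2]c1ccccc1>>CC(=O)N(C)[C:7]1=[C:2](c2ccccc2)[C@@:4]1(F)[F:3]`: two fluorines on C4, a nitrogen on C7, a phenyl ring on C2. The step drawn here, read from left to right, is an addition of a singlet carbene to an alkyne (a cyclopropene forms).

The carbene `F[C:4][F:3]` is a single carbon, C4, with two bonds, both to fluorine; one fluorine carries the label F3, the other carries no label. C4 has no hydrogen, and the drawing shows no formal charge on any atom. The other molecule, `CC(=O)N(C)[C:7]#[C:2]c1ccccc1`, is an alkyne with a different group on each end. C7 is the end joined to nitrogen. That nitrogen has two further substituents, a methyl group and an acetyl group, so it is an amide nitrogen, and the carbonyl carbon of the acetyl group stands one atom away from C7. C2 is the other end, bonded directly to an unsubstituted phenyl ring. Neither alkyne carbon has a hydrogen, and each has just one bond beyond the triple bond C7-C2.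

Now the changes. Two bonds form, C4-C7 and C4-C2, both running from the carbene carbon to the alkyne carbons. What is new in `CC(=O)N(C)[C:7]1=[C:2](c2ccccc2)[C:4]1(F)[F:3]` is a three-membered ring of C4, C7 and C2, in which C7-C2 is a double bond. C4 bears its two fluorines and its two ring bonds, C7 bears the amide nitrogen, and C2 bears the phenyl ring. The acetyl group, the methyl group and the phenyl ring stand unchanged in the drawing on both sides.

On geometries from B3LYP-D3(BJ)/def2-SVP throughout: electronic energies in the gas phase, with barriers from the complex of the two partners. At B3LYP-D3(BJ)/def2-SVP the saddle point lies 0.4 kcal/mol below the separated molecules and above the complex to which they first bind, 6.0 kcal/mol below them: the barriers here count from that complex. Keep basis-set superposition in mind: with a double-zeta basis, partners that sit close use each other's basis functions, so the complex and the saddle point both come out a few kcal/mol too low relative to the separated molecules. 5.6 kcal/mol at B3LYP-D3(BJ)/def2-SVP, 6.1 kcal/mol at B3LYP-D3(BJ)/def2-TZVP: this step's barrier moves by +0.5 kcal/mol between the two. In its class, 111 steps computed alike, the same change comes to +0.6 kcal/mol in the median and to between 0.0 kcal/mol and +1.1 kcal/mol in eight of ten: this step lies inside that span. A next step of this class computed alike: its barrier at B3LYP-D3(BJ)/def2-SVP plus the class's median, give or take 0.6 kcal/mol, is what to expect at B3LYP-D3(BJ)/def2-TZVP: it held in eight of ten or more of these steps. For this step the sum is 6.2 kcal/mol and the barrier at B3LYP-D3(BJ)/def2-TZVP 6.1 kcal/mol: 0.1 kcal/mol apart, within the allowance; with nothing added the two barriers lie 0.5 kcal/mol apart; this step is itself among the 111 steps counted.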